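`C[C@H]1[C@@H](O)[CH2:3][C@H:8]1[OH:6]`

Start with the ring of atoms where the bonds change, at the saddle point: four atoms, C3, C8, O6 and H6, in the step `C[C@H]1[C@@H](O)[CH2:3][C@H:8]1[OH:6]>>C[C@@H]([C@@H](O)[CH3:3])[CH:8]=[O:6]`. This step is classed by the bonds that change in it: a carbon-hydrogen bond forms, a carbon-carbon bond breaks, a hydrogen-oxygen bond breaks and a carbon-oxygen single bond becomes a double bond; the other members are steps that start from one molecule, taken from two public data sets and computed anew, that share this pattern. The class takes in which changing bonds share an atom and leaves out all else in a structure; in size the members go up to 10 non-hydrogen atoms. The starting molecule is a cyclobutane: four ring carbons, carrying two hydroxyl groups and one methyl group, with the methyl-bearing carbon between the two hydroxyl-bearing ones. C8 is one of those hydroxyl-bearing carbons. It holds O6 and one hydrogen, and its ring neighbours are C3 and the methyl-bearing carbon. O6 holds H6, the hydroxyl hydrogen. C3 is the ring methylene, with two hydrogens, and its other ring neighbour is the second hydroxyl-bearing carbon. Now the changes. O6-H6 breaks and C3-H6 forms, which takes the hydroxyl hydrogen from O6 to C3. C3-C8 breaks, and that opens the cyclobutane. C8-O6 rises to a double bond. New in the product is an open chain with two new ends: an aldehyde group, C8 with its one hydrogen and O6, and a methyl group at C3, which now bears three hydrogens, the former H6 among them. B3LYP-D3(BJ)/def2-SVP, gas phase, for energies, geometries and harmonic frequencies alike; in this class one molecule passes through the saddle point, and both barriers count from the minimum at the reactant end of the path. The zero-point energy is the vibrational energy left at absolute zero; the saddle point's share less the starting point's is added to the electronic barrier. In electronic energy the barrier is 74.9 kcal/mol, with zero-point energy 70.3 kcal/mol: this step's correction comes to -4.6 kcal/mol. Among 191 steps of this class the correction runs from -5.7 kcal/mol to -3.9 kcal/mol in four cases of five, with -4.9 kcal/mol as its median; the step told here lies inside that range. The rule to carry over: electronic barrier less 4.9 kcal/mol gives the barrier with zero-point energy, within 1.0 kcal/mol for at least four in five counted steps. The rule's answer for this step is 70.0 kcal/mol, the calculated barrier 70.3 kcal/mol; they part by 0.3 kcal/mol: inside the margin.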